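The forecaster thought at once of a double hydrogen transfer around a ring. I retell its reasoning before I look at any result.

The structures come before anything else. Partner A is `C[CH:6]([NH2:4])O`, which bears H4, H6, N4 and C6, and partner B is `C[CH:7]=[O:9]`, which bears C7 and O9. In partner A, C6 carries a methyl group, a hydroxyl group, the amino nitrogen N4 and the hydrogen H6. N4 carries H4. In partner B, C7 is the carbonyl carbon and O9 the carbonyl oxygen. The whole change is `C[CH:7]=[O:9].C[CH:6](O)[NH2:4]>>[H]/[N:4]=[C:6](/C)O.C[CH2:7][OH:9]`. The bond list is short. H6-C7 forms. H4-O9 forms. C6-H6 breaks. N4-H4 breaks. C6-N4 rises to a double bond. C7-O9 drops to a single bond. I count the reacting atoms around the loop: C6, H6, C7, O9, H4, N4. That is a ring of six atoms.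

Now the forecast. The forecaster pictured H6 moving as a hydride and H4 moving as a proton. It reasoned that the two shifts should reinforce each other. In the forecaster's view the nitrogen lone pair would push in as the hydride leaves. The forecaster judged C6 to be an excellent hydride donor, since it expected both the oxygen and the nitrogen on C6 to stabilise developing positive character. The forecaster thought of C7 as a moderate acceptor, and it thought the methyl group there would take a little away from its electrophilic character. The forecaster argued that moving a hydride between two carbons across a six-atom ring of partial bonds should cost energy. It expected the push from nitrogen to ease that cost, and it guessed the barrier on those grounds. The forecaster assumed a mildly exothermic reaction, so it expected a central transition state. It guessed the hydride to be roughly midway, and it guessed the length of C6-H6 from that. It expected the proton to be somewhat further on, and it guessed the length of H4-O9 from that.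

Now the calculation. I start with geometry. The saddle point shows H6-C7 at 1.29 Å and H4-O9 at 1.42 Å and C6-H6 at 1.48 Å and N4-H4 at 1.12 Å at the transition state. For reference, the path starts with C6-H6 measuring 1.11 Å at the reactant end of the path and ends with H4-O9 measuring 0.98 Å at the product end of the path.

Next I ask how far each bond has changed. One convention is needed: by bond order is meant the Wiberg bond order in the IAO basis, by charge the IAO charge, at B3LYP-D3(BJ)/def2-SVP. On the hydride side, C6-H6 has covered 62% of the way to its product bond order at the transition state, and H6-C7 has covered 60% of the way to its product bond order. On the proton side, N4-H4 has covered 34% of the way to its product bond order, and H4-O9 has covered 33% of the way to its product bond order. The guess that the proton would be further on than the hydride does not hold: the proton lags behind. Across the ring, on average the four forming and breaking bonds stand at 47% of their change in bond order. As for charge, partner A has given up 0.37 e of charge at the transition state.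

Now the energies. A second convention: unless something else is named, an energy here is an electronic energy at ωB97M-V/def2-TZVP on geometries from B3LYP-D3(BJ)/def2-SVP in the gas phase, and a barrier is counted from the separated molecules. The calculation gives a barrier of 34.9 kcal/mol in electronic energy above the separated molecules at ωB97M-V/def2-TZVP//B3LYP-D3(BJ)/def2-SVP in the gas phase. For the balance of the two sides it gives a reaction energy of -1.8 kcal/mol in electronic energy between the separate, relaxed molecules of the two sides at ωB97M-V/def2-TZVP//B3LYP-D3(BJ)/def2-SVP in the gas phase. What does reaching the ring cost each molecule? The calculation gives 44.1 kcal/mol of electronic energy to distort partner A into its transition-state shape at B3LYP-D3(BJ)/def2-SVP in the gas phase. It also gives 18.1 kcal/mol of electronic energy to distort partner B into its transition-state shape at B3LYP-D3(BJ)/def2-SVP in the gas phase. Against these stands an electronic interaction energy of -37.4 kcal/mol between the two distorted partners at the transition state at B3LYP-D3(BJ)/def2-SVP in the gas phase.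

I go through the guesses one at a time. On the height of the climb: the blind forecast of 28.0 kcal/mol for the barrier in electronic energy above the separated molecules at ωB97M-V/def2-TZVP//B3LYP-D3(BJ)/def2-SVP in the gas phase came out 6.9 kcal/mol too low. On the place of the saddle point along the path: the blind forecast that the transition state would be central holds: the saddle point is central. On the hydride's old bond: the blind forecast of 1.35 Å for C6-H6 at the transition state came out 0.13 Å too short, which counts as a hit. On the proton's new bond: the forecast of 1.30 Å for H4-O9 came out 0.12 Å too short, which counts as a hit.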